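`C/[N:6]=[N+:9](\C)[N-:1]C(=O)C(F)(F)F.O=[N+]([O-])[CH:5]=[CH2:2]`

The ring of atoms in which the bonds change has five members at the saddle point, N6, N9, N1, C5 and C2, and the transition state that holds them is of the exo kind; the step is drawn as `C/[N:6]=[N+:9](\C)[N-:1]C(=O)C(F)(F)F.O=[N+]([O-])[CH:5]=[CH2:2]>>C[N:6]1[N:9](C)[N:1](C(=O)C(F)(F)F)[C@H:5]([N+](=O)[O-])[CH2:2]1`. As drawn, from left to right, this step is a 1,3-dipolar cycloaddition of an azimine to an alkene.

The azimine `C/[N:6]=[N+:9](\C)[N-:1]C(=O)C(F)(F)F` supplies three of the ring atoms, a chain of nitrogens running from N6 through N9 to N1. Each atom of that chain carries a substituent of its own. N6 bears a methyl group and is joined to N9 by a double bond. N9 bears the second methyl group and the formal positive charge. N1, at the other end of the chain, bears the formal negative charge and a trifluoroacetyl group, whose carbonyl carbon stands directly on N1 and carries the trifluoromethyl group. The alkene `[CH2:2]=[CH:5][N+](=O)[O-]`, nitroethene, supplies the other two ring atoms. C5 bears the nitro group and one hydrogen, and C2 is a methylene end.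

The structure of the product `C[N:6]1[CH2:2][C@@H:5]([N+](=O)[O-])[N:1](C(=O)C(F)(F)F)[N:9]1C` states what has to happen to these atoms. Two bonds form, N6-C2 and N1-C5, and the two open chains become a single saturated ring of three nitrogens in a row and two carbons. As drawn, the methylene end C2 goes to the methyl-bearing N6, and the nitro-bearing C5 goes to the acyl-bearing N1. N6-N9 drops to a single bond, and C2-C5 drops to a single bond. No bond is drawn as breaking outright: N9 stays bonded to both of its nitrogen neighbours, and C2 and C5 stay bonded to each other. The formal charges of the azimine chain are gone from the drawn product, whereas the nitro group on C5 keeps its own. Each of the ring nitrogens keeps the substituent it came with, and C5 is drawn with a defined configuration.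

A bond's progress is the share made of its change in Wiberg bond order from end to end of the path; the energies, electronic, in the gas phase, at B3LYP-D3(BJ)/def2-SVP, count from the complex of the two partners. The barrier comes to 10.7 kcal/mol, the reaction energy to -34.9 kcal/mol. The saddle point in numbers: N6-C2 1.94 Å (bond order 0.48) and N1-C5 2.32 Å (bond order 0.27). There the two forming bonds have come 37% of their way on the mean; in its class, 45 steps computed alike, the median is 39% and eight of ten lie between 35% and 41%: this step lies inside that span. These steps split at their median reaction energy, -26.9 kcal/mol: the more downhill half has its saddle points at a median of 38%, the other half at 40%: in this class the bonds have come less far at the saddle points of the more downhill steps; this step is of the more downhill half. Beside two other classes computed alike, from the most downhill on, each with its median reaction energy and the median of how far the bonds have come at its saddle points: a 1,3-dipolar cycloaddition of an azomethine imine to an alkyne, 57 steps: -58.7 kcal/mol, 24%; this step's class, 45 steps: -26.9 kcal/mol, 39%; a four-electron ring opening of a 1-azetine, 284 steps: -6.2 kcal/mol, 46%. Eight of ten or more of the steps of this step's class keep within 4 points of its median; allow for as much on a next step of the class; less far the more downhill that next step is.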